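The bonds to be made and broken can be read from the step as drawn: `COC/[CH:6]=[N+:5]1/CCC(=O)[N-:2]1.C[N:4]=[CH2:3]>>COC[C@H:6]1[N:5]2CCC(=O)[N:2]2[N:4](C)[CH2:3]1`. Two bonds form, C6-C3 and N2-N4, and no bond is drawn as breaking. C6-N5 drops to a single bond, and so does C3-N4. On the left, N5 carries the formal positive charge and N2 the formal negative charge, and C6 bears the methoxymethyl group. In the partner, N4 bears a methyl group and C3 is a methylene end. In the drawn product, C6, N5, N2, N4 and C3 make up a five-membered ring, which shares N5 and N2 with the ring that holds the carbonyl group.

The step drawn here, read from left to right, is a 1,3-dipolar cycloaddition of an azomethine imine to an imine. This way round is one of two ways in which these two partners could add; calculation alone does not settle which way such partners take in an experiment.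

The saddle point and the minima on both sides were optimised at B3LYP-D3(BJ)/def2-SVP in the gas phase, and the saddle point has the endo shape. Every other level discussed here is a single point on those structures. How high does the barrier stand at each level, what reaction energy goes with it, and how far does each single-point barrier lie from the barrier at the level of the optimisation? Energies are given in electronic energy at B3LYP-D3(BJ)/def2-SVP in the gas phase and a barrier is counted from the separated molecules, unless something else is named.

The level of the optimisation itself returns a barrier that comes to 16.1 kcal/mol above the separated molecules, in electronic energy at B3LYP-D3(BJ)/def2-SVP in the gas phase. The first single point on these structures yields a barrier that comes to 22.1 kcal/mol above the separated molecules, in electronic energy at B3LYP-D3(BJ)/def2-TZVP//B3LYP-D3(BJ)/def2-SVP in the gas phase. A second single point, with another functional, brings a barrier that comes to 19.3 kcal/mol above the separated molecules, in electronic energy at PBE0-D3(BJ)/def2-TZVP//B3LYP-D3(BJ)/def2-SVP in the gas phase. The third supplies a barrier that comes to 22.3 kcal/mol above the separated molecules, in electronic energy at M06-2X/6-311+G(d,p)//B3LYP-D3(BJ)/def2-SVP in the gas phase. The fourth and final single point gives a barrier that comes to 23.8 kcal/mol above the separated molecules, in electronic energy at ωB97M-V/def2-TZVP//B3LYP-D3(BJ)/def2-SVP in the gas phase.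

Now the two ends of the step, taken through the same levels in the same order. The level of the optimisation reports a -16.0 kcal/mol reaction energy between the separate, relaxed molecules of the two sides, in electronic energy at B3LYP-D3(BJ)/def2-SVP in the gas phase. The first single point yields a -6.5 kcal/mol reaction energy between the separate, relaxed molecules of the two sides, in electronic energy at B3LYP-D3(BJ)/def2-TZVP//B3LYP-D3(BJ)/def2-SVP in the gas phase. From the second comes a -16.5 kcal/mol reaction energy between the separate, relaxed molecules of the two sides, in electronic energy at PBE0-D3(BJ)/def2-TZVP//B3LYP-D3(BJ)/def2-SVP in the gas phase. The third supplies a -16.1 kcal/mol reaction energy between the separate, relaxed molecules of the two sides, in electronic energy at M06-2X/6-311+G(d,p)//B3LYP-D3(BJ)/def2-SVP in the gas phase. The fourth gives a -16.7 kcal/mol reaction energy between the separate, relaxed molecules of the two sides, in electronic energy at ωB97M-V/def2-TZVP//B3LYP-D3(BJ)/def2-SVP in the gas phase.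

What separates each single-point barrier from the barrier at the level of the optimisation? For the first of the four, going from B3LYP-D3(BJ)/def2-SVP to B3LYP-D3(BJ)/def2-TZVP//B3LYP-D3(BJ)/def2-SVP, in electronic energy in the gas phase, raises the barrier, counted from the separated molecules, by 6.0 kcal/mol. For the second, going from B3LYP-D3(BJ)/def2-SVP to PBE0-D3(BJ)/def2-TZVP//B3LYP-D3(BJ)/def2-SVP, in electronic energy in the gas phase, raises the barrier, counted from the separated molecules, by 3.2 kcal/mol. For the third, going from B3LYP-D3(BJ)/def2-SVP to M06-2X/6-311+G(d,p)//B3LYP-D3(BJ)/def2-SVP, in electronic energy in the gas phase, raises the barrier, counted from the separated molecules, by 6.2 kcal/mol. For the fourth, going from B3LYP-D3(BJ)/def2-SVP to ωB97M-V/def2-TZVP//B3LYP-D3(BJ)/def2-SVP, in electronic energy in the gas phase, raises the barrier, counted from the separated molecules, by 7.7 kcal/mol.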